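Question: for the cycloaddition `O=[N+]([O-])/[CH:2]=[CH:5]/[CH:7]=[CH2:9].O=C1N(C2CC2)C(=O)[CH:3]=[CH:6]1>>O=C1N(C2CC2)C(=O)[C@H:3]2[C@@H:2]([N+](=O)[O-])[CH:5]=[CH:7][CH2:9][C@@H:6]12`, how high is the barrier at each of the levels applied to one set of optimised structures?

Start with the structures as drawn. The diene `[CH2:9]=[CH:7]/[CH:5]=[CH:2]/[N+](=O)[O-]` carries a nitro group on C2, while its other end, C9, is an unsubstituted methylene carbon. C5 and C7 are the two inner carbons of the diene and bear only hydrogen. In the second molecule, `O=C1[CH:6]=[CH:3]C(=O)N1C1CC1`, the double bond C6-C3 lies in a five-membered imide ring. Each of its carbons sits next to a carbonyl group, and the ring nitrogen bears a cyclopropyl group.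

To reach the product `O=C1[C@@H:3]2[C@@H:6]([CH2:9][CH:7]=[CH:5][C@@H:2]2[N+](=O)[O-])C(=O)N1C1CC1`, C9-C6 forms and C2-C3 forms. C9-C7 drops to a single bond, C5-C2 drops to a single bond and C6-C3 drops to a single bond. C7-C5 rises to a double bond. At the saddle point the reacting atoms form a ring of six atoms, and its shape is endo. The nitro group ends up on a ring carbon joined directly to C3, one of the two carbons shared with the imide ring.

What remains open is the height of this saddle point. What does a change of level do to that height when the structures are kept? On the conventions, the level is B3LYP-D3(BJ)/def2-SVP in the gas phase and the energies are given in electronic energy, unless something else is named; a barrier is counted from the separated molecules.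

The shifts come before the barriers, taken one level after another. With the dispersion term left out of the name, going from B3LYP-D3(BJ)/def2-SVP to B3LYP/def2-SVP//B3LYP-D3(BJ)/def2-SVP, in electronic energy in the gas phase, raises the barrier, counted from the separated molecules, by 13.6 kcal/mol. With the other small basis set, going from B3LYP-D3(BJ)/def2-SVP to B3LYP-D3(BJ)/6-31G(d)//B3LYP-D3(BJ)/def2-SVP, in electronic energy in the gas phase, moves the barrier, counted from the separated molecules, by 0.3 kcal/mol, which counts as about the same. Turning to the next family of names, going from B3LYP-D3(BJ)/def2-SVP to ωB97X-D/def2-SVP//B3LYP-D3(BJ)/def2-SVP, in electronic energy in the gas phase, raises the barrier, counted from the separated molecules, by 4.5 kcal/mol. On the same structures, going from B3LYP-D3(BJ)/def2-SVP to ωB97X-D/def2-TZVP//B3LYP-D3(BJ)/def2-SVP, in electronic energy in the gas phase, raises the barrier, counted from the separated molecules, by 9.7 kcal/mol. For the remaining level, going from B3LYP-D3(BJ)/def2-SVP to ωB97M-V/def2-TZVP//B3LYP-D3(BJ)/def2-SVP, in electronic energy in the gas phase, raises the barrier, counted from the separated molecules, by 7.4 kcal/mol.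

Now the barriers themselves: keeping the structures of the saddle point and of the minima on both sides as B3LYP-D3(BJ)/def2-SVP gave them, the barrier in electronic energy above the separated molecules in the gas phase is 5.6 kcal/mol at B3LYP-D3(BJ)/def2-SVP, 19.2 kcal/mol at B3LYP/def2-SVP, 5.9 kcal/mol at B3LYP-D3(BJ)/6-31G(d), 13.0 kcal/mol at ωB97M-V/def2-TZVP, 10.1 kcal/mol at ωB97X-D/def2-SVP and 15.3 kcal/mol at ωB97X-D/def2-TZVP.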